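Which bonds change when this ring ester reacts, and how high is the barrier to that change?

Let us read the groups on the ring atoms from the drawn reaction, `O=[C:9]1[CH2:8][C:3](c2cccc(Cl)c2)=[C:4](Cl)[CH2:6][O:2]1>>O=[C:9]=[O:2].Clc1cccc([C:3](=[CH2:8])[C:4](Cl)=[CH2:6])c1`. The ring on the left has six atoms: C9, C8, C3, C4, C6 and O2. C9 is a carbonyl carbon, and it is also bonded to the ring oxygen O2, so C9, O2 and the carbonyl oxygen make up a cyclic ester group. C3 and C4 are joined by the one carbon-carbon double bond of the ring. C3 carries an aryl group, a phenyl ring with a chlorine meta to the point of attachment, and C4 carries a chlorine atom. The two remaining ring atoms, C8 and C6, are methylene carbons, and each stands between the double bond and one end of the ester group: C8 has C3 on one side and C9 on the other, while C6 has C4 on one side and O2 on the other.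

Now go to the right-hand side. There stand two molecules, carbon dioxide, `O=[C:9]=[O:2]`, and an open-chain diene, `[CH2:6]=[C:4](Cl)[C:3](=[CH2:8])c1cccc(Cl)c1`. The carbon of the carbon dioxide is C9, and it keeps both of its oxygens, so the whole ester group leaves the ring. That takes two broken bonds, C8-C9 and C6-O2, one at each methylene carbon. In the departing fragment, O2-C9 rises to a double bond. In the fragment left behind, C8-C3 rises to a double bond, C4-C6 rises to a double bond, and C3-C4 drops to a single bond. All six ring bonds therefore change in this one step. The aryl group stays on C3 and the chlorine stays on C4, and the methylene carbons C8 and C6 become the two ends of the diene.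

No structure was relaxed in a solvent: each number there rests on single points at the gas-phase geometries and is set against the gas phase; energies are electronic, at B3LYP-D3(BJ)/def2-SVP, the barrier counted from the minimum at the reactant end of the path; 0.5 kcal/mol or less counts as about the same. The calculation finds a barrier of 39.2 kcal/mol in the gas phase. Acetonitrile lowers the barrier by 1.8 kcal/mol in the conductor-like model and lowers it by 1.1 kcal/mol in SMD. Toluene lowers the barrier by 0.9 kcal/mol in the conductor-like model and lowers it by 0.2 kcal/mol in SMD: the second counts as about the same as in the gas phase. Of the two solvents in the conductor-like model, acetonitrile gives the lower barrier, by 0.9 kcal/mol. The charges are IAO charges. The labelled atoms are the six ring atoms as drawn, C9, C8, C3, C4, C6 and O2, and at them C8-C9 and C6-O2 break, C8-C3, C4-C6 and O2-C9 rise to double bonds, and C3-C4 drops to a single bond. Signs aside, the labelled atoms bear 0.27 e more charge at the transition state than at the reactant end of the path. Take the 2,962 steps computed alike whose labelled atoms bear over 0.10 e more charge, signs aside, at the transition state: in every 100 of them acetonitrile in the conductor-like model lowers the barrier in 71, leaves it about the same in 20 and raises it in 9; this step is among the 71 with the lower barrier; in SMD acetonitrile lowers this step's barrier.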